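Let us put the step on the board: `CC(=O)C(=O)[C@@H](O)C[OH:9].CN(C)c1cc[n+:5]([C:4](C)=O)cc1.CC(=O)[O-:3]>>CC(=O)C(=O)[C@@H](O)C[O:9][C:4](C)=O.CC(=O)[OH:3].CN(C)c1cc[n:5]cc1`. The forecaster thought of the acetyl dimethylaminopyridinium as a strongly activated acyl donor. The forecaster was shown the drawings, the bonds that change, the method and what was asked, but no number. It reasoned that the dimethylamino group should stabilise the cation and temper its electrophilicity.

Let us read the drawing slowly. O9 belongs to the primary hydroxyl group of the substrate and carries H9. C4 is the acetyl carbon, bonded to the ring nitrogen N5, and the ring bears the positive charge. O3 is an oxygen of the acetate, which bears the negative charge. Across the arrow, O9-C4 forms, H9-O3 forms, C4-N5 breaks and O9-H9 breaks. The change drawn is an acyl transfer from an acyl pyridinium ion to an alcohol, with a carboxylate taking the proton.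

The forecaster pictured the reactant in the gas phase as a tight ion pair with the acetate against the cation. It expected the climb to the transition state to loosen this arrangement somewhat. The forecaster argued that the charges would stay close together and that charge neutralisation would drive the step forward. It judged that the electron-withdrawing diketone fragment would help a little by making the hydroxyl proton slightly more acidic. The forecaster concluded that the barrier should be lower than for a neutral acylation but should remain appreciable because the ion pair should be a deep minimum. The forecaster guessed a figure for that barrier.

Then the proton. The forecaster reasoned that a bare acetate in the gas phase should be a far stronger base than the alcohol. It argued that oxygen attack on C4 should need alkoxide-like character at O9. The forecaster concluded that the proton should have moved toward O3 in the transition structure. It expected the hydroxyl bond to be clearly stretched and H9 to sit closer to O3 than to O9. It reasoned that the proton should remain shared because O9 should be gaining its bond to C4 at the same time. The forecaster guessed a length for each of the two bonds to H9.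

Now to the calculation. Geometries and energies were taken from OrbMol v2, a neural network potential. The potential approximates ωB97M-V/def2-TZVPD. A small network taught on like steps at the potential's target DFT level adjusted the electronic energies and left the geometries unchanged. For everything that comes next, numbers mean gas-phase electronic energy, counted from the reactant-side minimum; in that minimum the molecules form a single complex.

We take the height of the step, and the calculation gives a 4.8 kcal/mol barrier. The blind guess of 11.0 kcal/mol for the barrier proved 6.2 kcal/mol too high. Next comes a -19.2 kcal/mol reaction energy between the path's two minima, with the products still together as one complex. The start is one located arrangement of the partners, in one conformer, which need not be the lowest.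

Let us look at the heavy atoms around the acetyl carbon. At C4 we compare C4-N5 measuring 1.47 Å in the path's first minimum with C4-N5 measuring 1.52 Å in the transition state. The bond to O9 shows an O9-C4 separation of 2.00 Å at the saddle point beside an O9-C4 length of 1.36 Å at the product end. A word on our scale: the Wiberg bond orders are those of GFN2-xTB. On that scale we write down a bond order of 0.27 for O9-C4 at the saddle point and a bond order of 0.84 for C4-N5. Around H9 the same scale gives us a bond order of 0.33 for H9-O3 and a bond order of 0.50 for O9-H9.

We come to the proton itself. At O3 we set H9-O3 measuring 0.98 Å at the product end beside H9-O3 measuring 1.30 Å at the saddle point. The guess of 1.14 Å for H9-O3 was 0.16 Å too short. At O9 we write O9-H9 measuring 1.02 Å at the path's reactant end next to O9-H9 measuring 1.13 Å at the saddle. The guess of 1.30 Å for O9-H9 proved 0.17 Å too long. Zero-point energy is left out of the electronic energies, and a hydrogen moves in this step. The path ends with the pyridine off the carbon, and a shallow adduct in between cannot be ruled out at the reference level.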